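In `C1CC1/[CH:5]=[S+:1]/[O-:7].FC(F)(F)[C:6]#[C:9]C(F)(F)F>>FC(F)(F)[C:6]1=[C:9](C(F)(F)F)[O:7][S:1][C@H:5]1C1CC1`, C5 carries a cyclopropyl group and one hydrogen, while C6 and C9 each carry a trifluoromethyl group. S1 stands between C5 and O7, with a double bond to C5, a formal positive charge on S1 and a formal negative charge on O7. As drawn, from left to right, this step is a 1,3-dipolar cycloaddition of a sulfine (a thiocarbonyl oxide) to an alkyne. Partner A is `[O-:7]/[S+:1]=[CH:5]/C1CC1`, which bears S1, C5 and O7, and partner B is `FC(F)(F)[C:6]#[C:9]C(F)(F)F`, which bears C6 and C9. Two bonds form, C5-C6 and O7-C9. They close a five-membered ring made up of S1, C5, C6, C9 and O7. C5-S1 drops to a single bond, and the triple bond between C6 and C9 appears as a ring double bond in the product.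

The forecaster reasoned that the two trifluoromethyl groups would lower the empty pi orbital of partner B. It reasoned that the filled orbital of partner A should then donate into that empty orbital. The cyclopropyl group was thought to raise the density at C5, so the carbon end of partner A should lead. The forecaster argued that the oxygen end would bond late. It reasoned that the carbon-oxygen bond should be intrinsically short in the product. It concluded that C5-C6 would be ahead of O7-C9 at the transition state, with O7-C9 the longer of the two distances. The forecaster judged partner A only moderately reactive and partner B an excellent partner, and it expected a barrier that would reflect both judgements.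

The saddle point has C5-C6 at 2.44 Å and O7-C9 at 1.98 Å at the transition state. The guess that O7-C9 would be the longer of the two distances does not hold. The forecast of 2.15 Å for C5-C6 is 0.29 Å shorter than the calculated value. The forecast of 2.35 Å for O7-C9 is 0.37 Å longer than the calculated value. The finished ring has C5-C6 measuring 1.52 Å at the product end of the path and O7-C9 measuring 1.34 Å. How far has each bond come? The bond orders are of Wiberg's kind, in the IAO basis and the charges are IAO charges, at B3LYP-D3(BJ)/def2-SVP. C5-C6 stands at 23% of its change in bond order at the transition state, and O7-C9 stands at 31% of its change in bond order. The blind forecast that C5-C6 would be further along than O7-C9 at the transition state has the numbers leaning against it: they put O7-C9 ahead, though not by enough on every measure for a firm call. Among the bonds present from the start, the saddle point shows a C5-S1 bond order of 1.39 at the transition state, a C6-C9 bond order of 2.42 and an O7-S1 bond order of 1.12. The path runs in one stage, and the transition state is early.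

Which partner gives up charge on the way to the saddle point? Partner A has given up 0.15 e of charge at the transition state, and partner B has taken up 0.15 e of charge at the transition state. The frontier orbitals stand beside this: the gap from the HOMO of partner B to the LUMO of partner A at B3LYP-D3(BJ)/def2-SVP, 7.6 eV, is larger than the gap from the HOMO of partner A to the LUMO of partner B at B3LYP-D3(BJ)/def2-SVP, 5.3 eV.

Now the energies. What follows is electronic energy at ωB97M-V/def2-TZVP on geometries from B3LYP-D3(BJ)/def2-SVP in the gas phase wherever nothing else is named, with each barrier counted from the separated molecules. What does it cost to bend each partner into shape? The electronic distortion energy of partner B at B3LYP-D3(BJ)/def2-SVP in the gas phase, 12.7 kcal/mol, is larger than that of partner A, 9.7 kcal/mol. Against this cost stands an electronic interaction energy of -19.9 kcal/mol between the two distorted partners at the transition state at B3LYP-D3(BJ)/def2-SVP in the gas phase. How high is the barrier itself? The calculation gives a barrier of 12.7 kcal/mol in electronic energy above the separated molecules at ωB97M-V/def2-TZVP//B3LYP-D3(BJ)/def2-SVP in the gas phase. The blind forecast of 14.0 kcal/mol for the barrier in electronic energy above the separated molecules at ωB97M-V/def2-TZVP//B3LYP-D3(BJ)/def2-SVP in the gas phase lies 1.3 kcal/mol over the calculated value and counts as a hit. The step closes with a reaction energy of -59.9 kcal/mol in electronic energy between the separate, relaxed molecules of the two sides at ωB97M-V/def2-TZVP//B3LYP-D3(BJ)/def2-SVP in the gas phase.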